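We stand at the board with two small molecules and begin with what sits on the atoms that react. In `N[C:9](N)=[N:8]O`, C9 carries two amino groups and is double-bonded to N8, and N8 carries a hydroxy group. In `C[CH:6]=[CH2:1]`, C6 carries a methyl group and one hydrogen and is double-bonded to C1, and C1 is a methylene end.

Now the other side of the arrow. The product `C[C@H:6]1[N:8](O)[C:9](N)(N)[CH2:1]1` holds a ring of four atoms, and each partner gives two atoms to it. Going round, the ring runs C6, N8, C9, C1 and back to C6. The methyl group stays on C6, the hydroxy group stays on N8, and the two amino groups stay on C9.

From these drawings we can write down the bond changes. Two new bonds form: C1-C9 joins the methylene end to the carbon with the amino groups, and C6-N8 joins the carbon with the methyl group to the nitrogen with the hydroxy group. C6-C1 drops to a single bond. C9-N8 drops to a single bond.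

That leaves us with open questions. How high is the climb? Where on the path does the transition state lie? And do the two new bonds change together, or one after the other?

We need two conventions on the board. Unless something else is named, an energy here is an electronic energy at B3LYP-D3(BJ)/def2-SVP in the gas phase, and a barrier is counted from the complex of the two partners. The bond orders are of Wiberg's kind, in the IAO basis.

Now we follow the path, and we watch two contacts: the distance from C1 to C9 and the distance from C6 to N8. On the way up, at 25% of the stretch of the path in which the bonds change the electronic energy at B3LYP-D3(BJ)/def2-SVP in the gas phase is 43.2 kcal/mol above the complex of the two partners, with C1-C9 at 2.72 Å (bond order 0.02), C6-N8 at 1.93 Å (0.28).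

Next we go to the top of the climb. Where does it lie? The transition state comes at 47% of the stretch of the path in which the bonds change, and judged by how far the bond changes have come, the transition state is central. The climb to that saddle point comes out as a barrier of 62.0 kcal/mol in electronic energy above the complex of the two partners at B3LYP-D3(BJ)/def2-SVP in the gas phase; with the energy taken anew, it comes out as a barrier of 61.2 kcal/mol in electronic energy above the complex of the two partners at ωB97M-V/def2-TZVP//B3LYP-D3(BJ)/def2-SVP in the gas phase.

Now for the two new bonds at this saddle point. Which of them has come further? At the transition state, C6-N8 is further along than C1-C9. And where along the whole stretch does each of them stand at the middle of its change? C6-N8 reaches half of its change at 39% of the stretch of the path in which the bonds change, and C1-C9 reaches half of its change at 62% of that stretch. Does the profile hold a resting place on the way? The path runs in one stage.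

We go on over the top and look at the same two contacts again. On the far side, at 50% of the stretch of the path in which the bonds change the electronic energy at B3LYP-D3(BJ)/def2-SVP in the gas phase is 61.2 kcal/mol above the complex of the two partners, with C1-C9 at 2.46 Å (bond order 0.23), C6-N8 at 1.66 Å (0.74). At 50% of that stretch the path is not yet at its end: the energy there lies 54.0 kcal/mol above the minimum at the product end of the path. The calculation gives a reaction energy in electronic energy between the minima at the two ends of the path at B3LYP-D3(BJ)/def2-SVP in the gas phase that comes to 7.2 kcal/mol.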